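The ring of reacting atoms at the saddle point has five members, and the reaction as drawn names them: `C[N-:1][N+:4]#[C:7]C(F)(F)F.C[C:8](c1ncco1)=[O:5]>>C[N:1]1[N:4]=[C:7](C(F)(F)F)[O:5][C@@:8]1(C)c1ncco1`. They are N1, N4 and C7 from one molecule, O5 and C8 from the other.

What does each reactant bring to that ring? One reactant, `C[N-:1][N+:4]#[C:7]C(F)(F)F`, holds a chain of three atoms: N1 carries a methyl group and a formal negative charge, N4 in the middle carries a formal positive charge, and C7 is joined to N4 by a triple bond and bears the trifluoromethyl group. The other reactant, `C[C:8](=[O:5])c1ncco1`, is a ketone: C8 is the carbonyl carbon, doubly bonded to O5, and it carries a methyl group and an oxazole ring, joined through the carbon between that ring's nitrogen and oxygen.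

Which ends meet? The drawn product `C[N:1]1[N:4]=[C:7](C(F)(F)F)[O:5][C@@:8]1(C)c1ncco1` answers that: C7-O5 forms at one end of the chain, and N1-C8 forms at the other.

What becomes of the bonds already present? C7-N4 goes from triple to double, and O5-C8 drops to a single bond. N1-N4 is drawn as a single bond on both sides. The formal charges on N1 and N4 are gone in the product, which is neutral at every atom as drawn.

What does the product hold? As drawn, it has a five-membered ring of N1, N4, C7, O5 and C8. C7 keeps the trifluoromethyl group and N1 keeps its methyl group. C8 now has four different neighbours: O5, N1, the methyl group and the oxazole ring, which takes part in none of the bond changes. C8 is thus a stereocentre, drawn in one configuration.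

How high is the pass on the way to this product?

Each number in a solvent rests on single points at the gas-phase geometries, in electronic energy at B3LYP-D3(BJ)/def2-SVP, and is set against the gas phase; the barrier is counted from the complex of the two partners; up to 0.5 kcal/mol counts as about the same. For the closure of the ring, the calculation finds a barrier of 12.6 kcal/mol in the gas phase.

In acetonitrile the conductor-like model raises the barrier by 1.8 kcal/mol and SMD raises it by 2.1 kcal/mol. In toluene the conductor-like model raises the barrier by 1.0 kcal/mol and SMD raises it by 1.3 kcal/mol. Of the two solvents in the conductor-like model, acetonitrile gives the higher barrier, by 0.8 kcal/mol.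

By charge is meant the IAO charge. The labelled atoms are N1, N4 and C7 of the chain and O5 and C8 of the carbonyl group, and at them C7-O5 and N1-C8 form, C7-N4 goes from triple to double, and O5-C8 drops to a single bond. Signs aside, the labelled atoms bear 0.26 e less charge at the transition state than at the reactant end of the path. Of every 100 steps computed alike whose labelled atoms bear over 0.10 e less charge, signs aside, at the transition state, acetonitrile in the conductor-like model lowers the barrier in 31, leaves it about the same in 35 and raises it in 34: this step is one of the 34 with the higher barrier; in SMD acetonitrile raises this step's barrier.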